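Let us begin with what is drawn. The reactant `C[C:1](=O)[NH:4][C:8](C)(C)[O:7]O` is an amide. C1 is the carbonyl carbon: it carries a methyl group and a doubly bonded oxygen, and it is joined to N4. N4 bears one hydrogen and is joined on its other side to C8. C8 holds two methyl groups and O7, and O7 carries a hydroxyl group, so that end of the molecule is a hydroperoxide.

What has to happen to reach `C[C:8](C)=[NH:4]` and `C[C:1](=O)[O:7]O`? The bond C1-O7 forms. The bond N4-C1 breaks, and C8-O7 breaks as well. C8-N4 rises to a double bond. You can read the result as a swap: O7 leaves C8 with its hydroxyl group and ends up on the acyl carbon, while N4 stays with C8.

Which atoms take part? C1, N4, C8 and O7, and at the saddle point these reacting atoms form a ring of four atoms.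

How high is the barrier of such a step, and how does its value depend on the level that is asked? Here you need a convention: the level is B3LYP-D3(BJ)/def2-SVP in the gas phase and the energies are given in electronic energy, unless something else is named; a barrier is counted from the minimum at the reactant end of the path. The saddle point and the minima on both sides were optimised at that level, and every other level is a single point on those geometries. Start with the geometry's own level, where the step has a barrier of 46.7 kcal/mol in electronic energy above the minimum at the reactant end of the path at B3LYP-D3(BJ)/def2-SVP in the gas phase. Between the two ends the same level finds a 7.4 kcal/mol reaction energy in electronic energy between the minima at the two ends of the path at B3LYP-D3(BJ)/def2-SVP in the gas phase.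

What does the dispersion term contribute? Leaving it out yields a barrier of 47.1 kcal/mol in electronic energy above the minimum at the reactant end of the path at B3LYP/def2-SVP//B3LYP-D3(BJ)/def2-SVP in the gas phase. Stated as a shift, at B3LYP-D3(BJ)/def2-SVP, in electronic energy, the D3(BJ) dispersion term moves the barrier, counted from the minimum at the reactant end of the path, by 0.4 kcal/mol, which counts as about the same.

Now turn to the two levels with the other basis set. The next single point gives a barrier of 54.2 kcal/mol in electronic energy above the minimum at the reactant end of the path at M06-2X/def2-TZVP//B3LYP-D3(BJ)/def2-SVP in the gas phase. As for the difference, set against B3LYP-D3(BJ)/def2-SVP, M06-2X/def2-TZVP//B3LYP-D3(BJ)/def2-SVP raises the barrier, counted from the minimum at the reactant end of the path, by 7.4 kcal/mol, both in electronic energy in the gas phase. What remains is a barrier of 50.5 kcal/mol in electronic energy above the minimum at the reactant end of the path at ωB97M-V/def2-TZVP//B3LYP-D3(BJ)/def2-SVP in the gas phase. Set against B3LYP-D3(BJ)/def2-SVP, ωB97M-V/def2-TZVP//B3LYP-D3(BJ)/def2-SVP raises the barrier, counted from the minimum at the reactant end of the path, by 3.8 kcal/mol, both in electronic energy in the gas phase.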